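What is "the barrier" of this step, when several different numbers can be quoted for it?

Look at the structures first: `c1cc(-[c:10]2[n:4][n:8][cH:6][n:2][n:3]2)co1.[CH:7]#[CH:9]>>c1cc([C@@:10]23[N:4]=[N:8][C@@H:6]([N:2]=[N:3]2)[CH:7]=[CH:9]3)co1`. The left-hand molecule is a six-membered ring with four nitrogens. Of its two carbons, C10 carries a furyl group and C6 carries only a hydrogen. C7 and C9 of acetylene carry one hydrogen each. Two bonds form, C6-C7 and C10-C9. N2-N3 and N8-N4 each gain double-bond character, and C7-C9 drops from a triple to a double bond.

As drawn, from left to right, this step is a Diels-Alder reaction of an azine with an alkyne.

From the structures the forecaster reasoned that the four nitrogens would give the ring a low-lying empty orbital, and the alkyne would supply electrons from its filled orbital. It thought that acetylene would be about as unreactive as a partner here could be, since its linearity would cost distortion energy. The furyl group on C10 was expected to act as a mild donor and to do little to the barrier. For the reaction energy, the forecaster reasoned that trading two weak pi bonds for two new carbon-carbon single bonds would be strongly favorable. It expected this exchange to outweigh the furyl conjugation lost at C10.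

Now the numbers, and for those we need a convention. Unless something else is named, barriers are counted from the separated molecules and given in electronic energy, in the gas phase, at ωB97M-V/def2-TZVP//B3LYP-D3(BJ)/def2-SVP. The calculation gives the step an 18.3 kcal/mol barrier in electronic energy above the separated molecules at ωB97M-V/def2-TZVP//B3LYP-D3(BJ)/def2-SVP in the gas phase. As for that height, the blind forecast of 22.0 kcal/mol for the barrier in electronic energy above the separated molecules at ωB97M-V/def2-TZVP//B3LYP-D3(BJ)/def2-SVP in the gas phase lies 3.7 kcal/mol over the calculated value.

From where is the barrier counted? The separated molecules are one zero. The complex that the two partners form is another. The same saddle point then carries a 21.7 kcal/mol barrier in electronic energy above the complex of the two partners at ωB97M-V/def2-TZVP//B3LYP-D3(BJ)/def2-SVP in the gas phase. Counted from the complex of the two partners the barrier in electronic energy at B3LYP-D3(BJ)/def2-SVP in the gas phase is 4.5 kcal/mol higher than counted from the separated molecules. The depth of the complex is no sharp number here: in a double-zeta basis close partners borrow each other's basis functions, and that lowers both the complex and the transition state by a few kcal/mol against the separated molecules.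

Next, keep the geometries and change the way the energy is evaluated. With the saddle point and the minima on both sides kept as optimised at B3LYP-D3(BJ)/def2-SVP, the barrier in electronic energy above the separated molecules in the gas phase comes to 15.2 kcal/mol at B3LYP-D3(BJ)/def2-SVP, 13.2 kcal/mol at B3LYP-D3(BJ)/6-31G(d), 17.4 kcal/mol at B3LYP-D3(BJ)/def2-TZVP, 18.3 kcal/mol at ωB97X-D/def2-SVP and 18.3 kcal/mol at ωB97M-V/def2-TZVP. Each of these can be set against the level of the geometries. Going from B3LYP-D3(BJ)/def2-SVP to B3LYP-D3(BJ)/6-31G(d)//B3LYP-D3(BJ)/def2-SVP, in electronic energy in the gas phase, lowers the barrier, counted from the separated molecules, by 2.0 kcal/mol. Then, going from B3LYP-D3(BJ)/def2-SVP to B3LYP-D3(BJ)/def2-TZVP//B3LYP-D3(BJ)/def2-SVP, in electronic energy in the gas phase, raises the barrier, counted from the separated molecules, by 2.2 kcal/mol. And going from B3LYP-D3(BJ)/def2-SVP to ωB97X-D/def2-SVP//B3LYP-D3(BJ)/def2-SVP, in electronic energy in the gas phase, raises the barrier, counted from the separated molecules, by 3.1 kcal/mol.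

Where does the step lead? The path has a reaction energy of -33.7 kcal/mol in electronic energy between the minima at the two ends of the path at ωB97M-V/def2-TZVP//B3LYP-D3(BJ)/def2-SVP in the gas phase. It also has a reaction energy of -31.8 kcal/mol in electronic energy between the minima at the two ends of the path at B3LYP-D3(BJ)/def2-SVP in the gas phase. The calculation finds a reaction energy of -37.1 kcal/mol in electronic energy between the separate, relaxed molecules of the two sides at ωB97M-V/def2-TZVP//B3LYP-D3(BJ)/def2-SVP in the gas phase. The blind forecast of -30.0 kcal/mol for the reaction energy in electronic energy between the separate, relaxed molecules of the two sides at ωB97M-V/def2-TZVP//B3LYP-D3(BJ)/def2-SVP in the gas phase lies 7.1 kcal/mol over the calculated value.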